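What can be read off the drawing before any number is asked for? The reactant `O=[C:8]1[NH:9][C@H:4]2C[N:3]12` holds a four-membered ring made of C8, N9, C4 and N3. C8 carries the carbonyl oxygen, and N9 carries a hydrogen. C4 and N3 are bridged once more by a methylene carbon. These three atoms make a three-membered ring, and the C4-N3 edge belongs to both rings. The product `[H]/[N:9]=[CH:4]\C[N:3]=[C:8]=O` is an open chain. C4-N3 breaks and N9-C8 breaks. C4-N9 rises to a double bond and N3-C8 rises to a double bond. An imine end and an isocyanate end remain, joined through the methylene carbon.

What would someone say who had the drawings alone? The forecaster reasoned that C4-N3 is weakened by belonging to both small rings. It reasoned that the open product is relaxed and that the driving force is therefore large. On both counts the forecaster expected an early transition state. It expected C4-N3 to lengthen ahead of N9-C8, and it pictured the second bond letting go in a separate second stage behind the one transition state. The barrier should then be small for a cycloreversion of this kind, in the forecaster's view.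

Each of these claims needs a number, and the numbers need their conventions. For the energies, the level is B3LYP-D3(BJ)/def2-SVP in the gas phase and the energies are given in electronic energy, unless something else is named; a barrier is counted from the minimum at the reactant end of the path. For the bonds, charges are IAO charges and bond orders are Wiberg bond orders in the IAO basis.

Where do the two breaking bonds stand once the path has entered the stretch that matters? The things to look at are the shared edge of the two rings and the bond from the carbonyl carbon to the nitrogen that bears hydrogen: at 26% of the stretch of the path in which the bonds change the electronic energy at B3LYP-D3(BJ)/def2-SVP in the gas phase is 13.9 kcal/mol above the minimum at the reactant end of the path, with C4-N3 at 1.64 Å (bond order 0.81), N9-C8 at 1.45 Å (0.98).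

What has to be known next is where the top lies. In the calculation, the transition state comes at 67% of the stretch of the path in which the bonds change. The height of that top is a barrier of 31.9 kcal/mol in electronic energy above the minimum at the reactant end of the path at B3LYP-D3(BJ)/def2-SVP in the gas phase. A second level on the same geometry yields a barrier of 34.0 kcal/mol in electronic energy above the minimum at the reactant end of the path at ωB97M-V/def2-TZVP//B3LYP-D3(BJ)/def2-SVP in the gas phase. On the height, then: the blind forecast of 22.0 kcal/mol for the barrier in electronic energy above the minimum at the reactant end of the path at B3LYP-D3(BJ)/def2-SVP in the gas phase was 9.9 kcal/mol too low. As for the place of the saddle point, the blind forecast that the transition state would be early does not hold: judged by how far the bond changes have come, the transition state is central.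

Do the two bonds let go one by one? The quantity to ask for is the point at which each bond is midway through its change. The computed bond orders say that C4-N3 is half changed at 60% of the stretch of the path in which the bonds change, and that N9-C8 is half changed at 65% of that stretch. The blind forecast that C4-N3 would change before N9-C8 along the path stays open: the calculation does not settle it.

One question is left: what does the molecule look like just past the top, where a separate second stage would have to show itself? The same two bonds are the ones to inspect, and at 74% of the stretch of the path in which the bonds change the electronic energy at B3LYP-D3(BJ)/def2-SVP in the gas phase is 30.4 kcal/mol above the minimum at the reactant end of the path, with C4-N3 at 2.01 Å (bond order 0.25), N9-C8 at 1.84 Å (0.39). Regarding the course of the path as a whole, the blind forecast that the path would run in two stages does not hold: the path has a single stage.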